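I start with what is drawn. The reactant is `[H]/N=[C:5](/N)[N:8](C)/[C:4](N)=[N:7]/[H]`. N8 is the nitrogen in the middle. It carries a methyl group and it is bonded to two carbons, C5 and C4. C5 bears an amino group and an imine nitrogen with a hydrogen. C4 bears an amino group too, and its imine nitrogen is N7, which also has a hydrogen. The product is `[H]/N=[C:5](/N)[NH:7]/[C:4](N)=[N:8]/C`. There N7 is the nitrogen in the middle, and N8 with its methyl group stands at the outer end of a double bond to C4.

Now the bonds. N7-C5 forms. C5-N8 breaks. C4-N8 rises to a double bond. N7-C4 drops to a single bond. C5 moves from one nitrogen on C4 to the other nitrogen on C4. The reacting atoms C5, N8, C4 and N7 form a ring of four atoms at the transition state.

What would one expect from the structures alone? The forecaster reasoned that a transfer through four centres should be costly. It thought that the nitrogens on C5 would spread positive charge, and that the unit around C4 would spread negative charge over N7 and N8. The forecaster concluded that such ion-pair character should bring the cost down from what it would otherwise be. The forecaster judged the methylated N8 to be the better leaving nitrogen, so it expected C5-N8 to change before N7-C5. The forecaster assumed that reactant and product would lie close in energy, so the transition state should sit midway. It pictured the ion pair as a flavour only, so the path should pass in a single stage through one transition state.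

Now I walk the path. I fix my conventions before any number: the level is B3LYP-D3(BJ)/def2-SVP in the gas phase and the energies are given in electronic energy, unless something else is named; a barrier is counted from the minimum at the reactant end of the path. Also, bond orders are Wiberg bond orders in the IAO basis.

I look at C5 where it sits between its two nitrogens, at the top of the climb. In the calculation, 48% into the stretch of the path in which the bonds change, the electronic energy at B3LYP-D3(BJ)/def2-SVP in the gas phase stands at 48.3 kcal/mol above the minimum at the reactant end of the path; N7-C5 is 1.75 Å long (bond order 0.57), C5-N8 is 1.77 Å long (0.53). As to the location of the top, the transition state lies at 48% of the stretch of the path in which the bonds change. The blind forecast that the transition state would be central holds: judged by how far the bond changes have come, the transition state is central.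

How high is the top? The path's own answer is a barrier in electronic energy above the minimum at the reactant end of the path at B3LYP-D3(BJ)/def2-SVP in the gas phase that comes to 48.3 kcal/mol. A single-point check on the same geometries yields a barrier in electronic energy above the minimum at the reactant end of the path at ωB97M-V/def2-TZVP//B3LYP-D3(BJ)/def2-SVP in the gas phase that comes to 47.5 kcal/mol. On the height, the blind forecast of 40.0 kcal/mol for the barrier in electronic energy above the minimum at the reactant end of the path at B3LYP-D3(BJ)/def2-SVP in the gas phase lies 8.3 kcal/mol under the calculated value.

Which of the two bonds at C5 moves when? For the new bond, N7-C5 is half changed at 45% of the stretch of the path in which the bonds change. For the old bond, C5-N8 is half changed at 49% of that stretch. The sequence: the blind forecast that C5-N8 would change before N7-C5 along the path stays open: the calculation does not settle it.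

Next I go to the product end of the stretch and look at C5 again, and at what remains between it and N8. The computed path has this: 99% into the stretch of the path in which the bonds change, the electronic energy at B3LYP-D3(BJ)/def2-SVP in the gas phase stands at 20.9 kcal/mol above the minimum at the reactant end of the path; N7-C5 is 1.46 Å long (bond order 0.95), C5-N8 is 2.35 Å long (0.03).

One question is left, the form of the path as a whole. The blind forecast that the path would run in one stage holds: the path runs in one stage.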